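`[CH2:5]=[S+:2][O-:6].c1ccc(C[C:4]#[CH:3])nc1`

When someone quotes "the barrier" of this step, which number do they mean?

Take the ring of five atoms in which the bonds change, C5, S2, O6, C3 and C4, and look at the reaction as drawn: `[CH2:5]=[S+:2][O-:6].c1ccc(C[C:4]#[CH:3])nc1>>c1ccc(C[C:4]2=[CH:3][O:6][S:2][CH2:5]2)nc1`. The step drawn here, read from left to right, is a 1,3-dipolar cycloaddition of a sulfine (a thiocarbonyl oxide) to an alkyne. The sulfine brings C5, S2 and O6; the alkyne brings C4 and C3, and C4 also bears a methylene group linked to a pyridine ring, which stands outside the new ring. Two bonds form, C5-C4 and O6-C3. C5-S2 drops to a single bond, and C4-C3 drops to a double bond.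

This step passes over one saddle point, and that saddle point carries several correct heights. How high does it stand above the separated molecules? What becomes of that height when the kind of energy changes? What becomes of it when the level of theory changes and the structures stay as they are?

What follows is electronic energy at ωB97M-V/def2-TZVP on geometries from B3LYP-D3(BJ)/def2-SVP in the gas phase, with each barrier counted from the separated molecules, wherever nothing else is named. The calculation gives the step a 22.9 kcal/mol barrier at ωB97M-V/def2-TZVP//B3LYP-D3(BJ)/def2-SVP in the gas phase, in electronic energy, above the separated molecules.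

Now walk through the kinds of energy, beginning from that bare electronic energy. With zero-point energy included, the step has a 24.5 kcal/mol barrier at ωB97M-V/def2-TZVP//B3LYP-D3(BJ)/def2-SVP in the gas phase, in electronic energy with zero-point energy, above the separated molecules. In enthalpy, the same saddle point shows a 23.8 kcal/mol barrier at ωB97M-V/def2-TZVP//B3LYP-D3(BJ)/def2-SVP in the gas phase, in enthalpy, above the separated molecules. The free energy of the saddle point comes out as a 36.9 kcal/mol barrier at ωB97M-V/def2-TZVP//B3LYP-D3(BJ)/def2-SVP in the gas phase, in free energy (harmonic, 1 atm), above the separated molecules.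

The treatment of low modes after Grimme places the entropy of each vibration between that of a harmonic oscillator and that of a free rotor, closer to the rotor the softer the vibration, while zero-point energy and enthalpy stay harmonic. Under that treatment, the free energy becomes a 37.5 kcal/mol barrier at ωB97M-V/def2-TZVP//B3LYP-D3(BJ)/def2-SVP in the gas phase, in free energy (low modes after Grimme, 1 atm), above the separated molecules. The standard state is the remaining choice. Switching it brings a 35.0 kcal/mol barrier at ωB97M-V/def2-TZVP//B3LYP-D3(BJ)/def2-SVP in the gas phase, in free energy (harmonic, 1 M), above the separated molecules and a 35.6 kcal/mol barrier at ωB97M-V/def2-TZVP//B3LYP-D3(BJ)/def2-SVP in the gas phase, in free energy (low modes after Grimme, 1 M), above the separated molecules.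

Next comes the level of theory. Keeping the structures of the saddle point and of the minima on both sides as B3LYP-D3(BJ)/def2-SVP gave them, the barrier in electronic energy above the separated molecules in the gas phase is 11.8 kcal/mol at B3LYP-D3(BJ)/def2-SVP, 17.3 kcal/mol at M06-2X/6-311+G(d,p), 11.5 kcal/mol at PBE0-D3(BJ)/def2-SVP, 19.1 kcal/mol at ωB97X-D/6-311+G(d,p) and 22.9 kcal/mol at ωB97M-V/def2-TZVP. Each alternative also has its own shift against the level that made the geometries. In one case, from B3LYP-D3(BJ)/def2-SVP to PBE0-D3(BJ)/def2-SVP//B3LYP-D3(BJ)/def2-SVP the barrier, counted from the separated molecules, moves by 0.3 kcal/mol: the two values count as about the same; both barriers are in electronic energy in the gas phase. Next, from B3LYP-D3(BJ)/def2-SVP to M06-2X/6-311+G(d,p)//B3LYP-D3(BJ)/def2-SVP the barrier, counted from the separated molecules, rises by 5.5 kcal/mol; both barriers are in electronic energy in the gas phase. Then from B3LYP-D3(BJ)/def2-SVP to ωB97X-D/6-311+G(d,p)//B3LYP-D3(BJ)/def2-SVP the barrier, counted from the separated molecules, rises by 7.3 kcal/mol; both barriers are in electronic energy in the gas phase.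

Where does the step lead, once it is past the saddle point? The step has a reaction energy of -58.2 kcal/mol at B3LYP-D3(BJ)/def2-SVP in the gas phase, in electronic energy, between the minima at the two ends of the path. It also has a reaction energy of -46.9 kcal/mol at ωB97M-V/def2-TZVP//B3LYP-D3(BJ)/def2-SVP in the gas phase, in electronic energy, between the minima at the two ends of the path.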